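`N(C(=O)N(C[CH:4]=[CH2:9])c1c(ccc([c:5]1)-c1cc2CN(C(C3CC3)=O)CCOc2c(c1)OC)C)CC`

Look at C4-C5 and C9-C4 in the drawn reaction: `N(C(=O)N(C[CH:4]=[CH2:9])c1c(ccc([c:5]1)-c1cc2CN(C(C3CC3)=O)CCOc2c(c1)OC)C)CC>>C1C(C(=O)N2Cc3c(OCC2)c(OC)cc(c3)-c2ccc(c3[c:5]2[C@@H:4](CN3C(NCC)=O)[CH2:9])C)C1`. In kind, the step is a closure of a five-membered ring by an aryl radical onto an allyl group. C4-C5 forms. C9-C4 drops to a single bond. No bond has to break outright.

Now, what sits around those atoms? C5 is the ring carbon with the open valence. On one side it has the carbon that carries the second aryl group, and on the other the carbon that carries the nitrogen. That nitrogen also bears the ethyl urea group, and a methyl group stands on the next ring carbon over. C4 is the inner alkene carbon, tied to the nitrogen through one methylene. C9 is the terminal carbon, and in the product it is a methylene with the unpaired electron, hanging off C4.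

How close are C4 and C5 in the transition state, and how much has the alkene bond stretched there? What is the barrier, and where does the step finish?

In the reactant the alkene has C9-C4 measuring 1.33 Å at the path's start. The transition state shows C4-C5 of length 2.30 Å in the transition state, alongside C9-C4 at 1.35 Å in the transition state. The product has C4-C5 of length 1.53 Å at the path's end, alongside C9-C4 at 1.48 Å at the product end of the path.

Next comes the height of the climb, the number a chemist plans around. Here counting starts at the starting minimum, in gas-phase electronic energy. A neural network potential named OrbMol v2 yielded both energies and geometries. The ring closure has a 2.7 kcal/mol barrier. The step comes out with a -32.3 kcal/mol reaction energy from start to end of the path. One initial conformer stands behind the barrier. The potential was built to copy ωB97M-V/def2-TZVPD.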